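`c1cc(NC(=O)C[S:4][c:9]2nn[c:3]([CH3:2])[n:5]2-[c:10]2[cH:1]ccc3ccc[cH:7][c:6]23)c(Cl)cc1C`

Start with the rings and how they are joined: a five-membered triazole ring with two nitrogens in a row is bonded through its third nitrogen, N5, directly to carbon C10 of a naphthalene. At C9 of the triazole sits the sulfur S4, and from that sulfur a methylene and an amide carbonyl lead to a benzene ring, which carries a chlorine atom beside the amide nitrogen and a methyl group opposite it. `c1cc(NC(=O)C[S:4][c:9]2nn[c:3]([CH3:2])[n:5]2-[c:10]2[cH:1]ccc3ccc[cH:7][c:6]23)c(Cl)cc1C` Which part moves? The link N5-C10, with the triazole on one side and the naphthalene on the other. No bond forms or breaks: this is the passage of two joined aromatic rings through a common plane. What flanks that link? Around N5-C10, C9 bears a sulfur substituent, C3 bears a methyl group, C6 belongs to a fused ring and C1 bears a hydrogen. Going through the plane brings C9 past C1 and C3 past C6. A second flat form, C9 beside C6, was left out. A forecast came first, made from the drawing and the motion alone, and the calculation followed it. The coordinates and energies stem from a neural network potential named OrbMol v2.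

The forecaster began with the flanks and reasoned that, with substituents on all sides but one, the rings would stand almost at right angles at the start, the conjugation across N5-C10 being too weak to pull them toward one plane. The uneven pair of methyl and sulfur, and perhaps contacts from the side chain, seemed likely to tilt that arrangement a little. In the flat form, the forecaster judged the methyl running into the peri hydrogen H7 to be the harshest contact, while S4 pressing against H1 looked milder, thanks to the long carbon-sulfur bond and the soft sulfur atom. This pairing was taken as the easier of the passages, as it kept the bulky sulfur away from the peri site. The five-membered ring, splaying its substituents outward, was expected to lower the barrier against a six-membered analogue, and the molecule was thought able to bend the N5-C10 bond, widen angles, buckle the naphthalene and turn its methyl to a favourable face. Even so, the forecaster concluded that clashes on both edges at once would still give a substantial barrier.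

Now take the calculation in the order of the path, beginning with the rings. At the saddle point the angle between the two ring planes comes to 10°; it is about 80° at the start and about 80° at the end. For the twist at the start the forecast was 84°, about 4° too wide. Next, read the edges of the passage one at a time. On the edge where C9 faces C1, the closest contact at the saddle point is S4···H1 at 2.19 Å. Where C3 passes C6, H2···H7 closes to 1.86 Å at the transition state. Then look at the axis and the atoms around it. N5-C10 is 1.43 Å at the start, 1.45 Å at the transition state and 1.43 Å at the end. At the start the angle N5-C10-C1 is 120°, at the transition state 117°, at the end 120°. The torsion angle C9-N5-C10-C6 measures 166° at the transition state. The potential imitates ωB97M-V/def2-TZVPD. What does the whole passage cost? Barriers count from the first minimum, in gas-phase electronic energy. The molecule faces a climb of 31.6 kcal/mol to the saddle point. The path started from one starting conformer. The end lies at 0.5 kcal/mol against the start, which counts as level. The forecast of 20.0 kcal/mol for the barrier turned out 11.6 kcal/mol too low.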